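`CN(C)C(=O)[C:2]1=[CH:5][CH2:6][O:8][C:3](=O)[CH2:4]1`

A dimethylamide group sits on C2 and a carbonyl oxygen on C3 in the reaction `CN(C)C(=O)[C:2]1=[CH:5][CH2:6][O:8][C:3](=O)[CH2:4]1>>CN(C)C(=O)[C:2]([CH:5]=[CH2:6])=[CH2:4].O=[C:3]=[O:8]`. The step drawn here, read from left to right, is a retro-hetero-Diels-Alder loss of carbon dioxide from a 3,6-dihydro-2-pyranone to a diene.

What does the ring of the reactant hold? It has six atoms, five carbons and one oxygen. C2 carries the double bond to C5, and C5 bears one hydrogen. C6 is a methylene carbon between C5 and O8. O8 is joined to C3, the carbonyl carbon, and C4, another methylene carbon, links C3 back to C2.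

What stands on these atoms beyond the ring? The dimethylamide group is bonded to C2 through its carbonyl carbon, and its nitrogen carries two methyl groups. That group is the one substituent on the ring carbons apart from the carbonyl oxygen on C3. C4 and C6 each bear two hydrogens.

Which bonds break? Two of them: C4-C3 and C6-O8. No new bond forms between atoms that are not already bonded; every other change is a change of bond order.

What becomes of the remaining ring bonds? C4-C2 rises to a double bond. C5-C6 rises to a double bond. C2-C5 drops to a single bond. O8-C3 rises to a double bond.

What comes out? The ring is gone, and two molecules stand in its place. One is the diene `[CH2:6]=[CH:5][C:2](=[CH2:4])C(=O)N(C)C`, with methylene ends at C4 and C6 and the dimethylamide group on C2. The other is carbon dioxide, `O=[C:3]=[O:8]`, in which C3 bears O8 and its carbonyl oxygen.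

The geometries come from B3LYP-D3(BJ)/def2-SVP; the barriers, electronic energies in the gas phase, count from the reactant at its lowest located minimum. 38.8 kcal/mol at B3LYP-D3(BJ)/def2-SVP, 44.4 kcal/mol at ωB97M-V/def2-TZVP: this step's barrier moves by +5.6 kcal/mol between the two. Its class, 476 steps computed alike, has a median of +5.8 kcal/mol for that change, with eight of ten from +4.9 kcal/mol to +7.3 kcal/mol: this step lies inside that span. For a next step of this class computed alike: add the class's median to the barrier at B3LYP-D3(BJ)/def2-SVP and allow for 1.5 kcal/mol: so near the sum came to the barrier at ωB97M-V/def2-TZVP in eight of ten or more of these steps. Tried on this step: 44.6 kcal/mol expected, 44.4 kcal/mol found at ωB97M-V/def2-TZVP: off by 0.2 kcal/mol, inside the allowance.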